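A: Start with what sits around the bond that must go in `O=[C:2]1[CH:9]=[C:8](c2ccccc2)[C@@H:5]1Oc1ccccc1`. The drawn molecule is a ketone in a four-membered ring that also holds one alkene. C2 carries the carbonyl oxygen. Beside it stands C5, which bears one hydrogen and a phenoxy group. C8 is joined to C5 and bears a phenyl group, while C9 bears one hydrogen and is joined to C2 and C8.

B: Which bonds have to change on the way to a ketene?

A: C2-C5 breaks. C2-C9 rises to a double bond, C8-C5 rises to a double bond, and C9-C8 drops to a single bond.

B: Where is the fork, then, if both paths change these same bonds?

A: It lies in the geometry of the new alkene. The Z-alkene path ends in `O=[C:2]=[CH:9]/[C:8](=[CH:5]/Oc1ccccc1)c1ccccc1`, with the phenoxy group on the side of the phenyl group. The E-alkene path ends in `O=[C:2]=[CH:9]/[C:8](=[CH:5]\Oc1ccccc1)c1ccccc1`, with the phenoxy group on the side of C9.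

B: What would one expect from the structures alone?

A: The forecaster reasoned that C5 would have two ways to turn as the ring opened. It pictured the phenoxy group swinging inward on the E-alkene path and outward on the Z-alkene path. The forecaster argued that an inward oxygen lone pair would push against the developing ketene system. It reasoned that an outward lone pair would donate into the breaking bond. The forecaster judged that an inward group would also sit too close to the ketene unit. The forecaster expected that the Z-alkene path would have the lower barrier, and it guessed a size for the gap. Unless something else is named, an energy here is an electronic energy at ωB97M-V/def2-TZVP on geometries from B3LYP-D3(BJ)/def2-SVP in the gas phase, and a barrier is counted from the reactant at its lowest located minimum. On the ordering of the two paths, the blind forecast that the Z-alkene path would have the lower barrier holds: the barrier in electronic energy above the reactant at its lowest located minimum at ωB97M-V/def2-TZVP//B3LYP-D3(BJ)/def2-SVP in the gas phase on the E-alkene path, 35.5 kcal/mol, is higher than that on the Z-alkene path, 25.2 kcal/mol. The blind forecast of 6.0 kcal/mol for the gap by which the Z-alkene path would lie below the other, both barriers taken in electronic energy above the reactant at its lowest located minimum at ωB97M-V/def2-TZVP//B3LYP-D3(BJ)/def2-SVP in the gas phase, came out 4.3 kcal/mol too small.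

B: Set the two barriers side by side, then. What does that leave us with for the fork?

A: The Z-alkene path is favoured over the E-alkene path, of the paths computed, and the barrier in electronic energy above the reactant at its lowest located minimum at ωB97M-V/def2-TZVP//B3LYP-D3(BJ)/def2-SVP in the gas phase of the Z-alkene path lies 10.3 kcal/mol below that of the E-alkene path.

B: Both paths break C2-C5. How far has that bond stretched at each saddle point, and how do we judge where each one stands?

A: By bond order is meant the Wiberg bond order in the IAO basis, at B3LYP-D3(BJ)/def2-SVP. Along the breaking bond, C2-C5 at the Z-alkene transition state, 2.10 Å, is shorter than that bond at the E-alkene transition state, 2.14 Å. For the place of each saddle point on its path, the transition state is central in both paths.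

B: Now the two ketene products, each set against the ring it came from.

A: The reaction energy in electronic energy between the separate, relaxed molecules of the two sides at ωB97M-V/def2-TZVP//B3LYP-D3(BJ)/def2-SVP in the gas phase on the Z-alkene path, 2.5 kcal/mol, is higher than that on the E-alkene path, -0.4 kcal/mol.

B: And the functional used for the geometries, what barriers does it give for the two paths?

A: The barrier in electronic energy above the reactant at its lowest located minimum at B3LYP-D3(BJ)/def2-SVP in the gas phase on the Z-alkene path, 21.8 kcal/mol, is lower than that on the E-alkene path, 32.5 kcal/mol.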